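Start with the groups on the reacting atoms in `COC(=O)[N-:6]/[N+:1](C)=[N:7]/C.Cl[C:4]#[CH:3]>>COC(=O)[N:6]1[N:1](C)[N:7](C)[CH:3]=[C:4]1Cl`: you find an ester group on N6, a methyl group on N1, another methyl group on N7, a hydrogen on C3 and a chlorine on C4. The step drawn here, read from left to right, is a 1,3-dipolar cycloaddition of an azimine to an alkyne.

What are you looking at on the left? First comes a chain of three nitrogens, with a formal negative charge on N6, a formal positive charge on N1 and a double bond between N1 and N7. Its partner is a small alkyne, with a triple bond between C3 and C4. And on the right? You see one neutral molecule, a five-membered ring that runs N6, N1, N7, C3, C4 and back to N6. Neither N6 nor N1 carries a formal charge there.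

Which bonds are new? You count two. N7-C3 forms between the methyl-bearing end nitrogen and the carbon with the hydrogen. N6-C4 forms between the ester-bearing nitrogen and the carbon with the chlorine. Which bonds are gone? As drawn, none breaks: N7-N1 drops to a single bond, and C3-C4 drops to a double bond.

All energies are electronic energies in the gas phase; by reaction energy is meant the difference between the separate, relaxed molecules of the two sides; only the level of the energy changes: the geometries are those of B3LYP-D3(BJ)/def2-SVP. From M06-2X/def2-TZVP to ωB97M-V/def2-TZVP this step's reaction energy goes from -61.4 kcal/mol to -64.3 kcal/mol, a shift of -2.9 kcal/mol. Over 413 counted steps of this class, shifts run from -3.7 kcal/mol to -1.8 kcal/mol in eight cases of ten, with a median of -2.8 kcal/mol; among those counted, this step lies inside that span. On a further step of the class, the class's rule gives its reaction energy at ωB97M-V/def2-TZVP as the one at M06-2X/def2-TZVP less 2.8 kcal/mol, with a margin of 1.0 kcal/mol (how far the span above reaches from its median); the margin is on the shift between the two levels alone, not on how accurate either level is. For this step the rule yields -61.4 kcal/mol less 2.8 kcal/mol, that is -64.2 kcal/mol, against -64.3 kcal/mol at ωB97M-V/def2-TZVP, 0.1 kcal/mol away, inside the margin.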